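I read the drawings before anything else. The alkene `[CH2:2]=[C:8](C)Cl` has a methylene end, C2, and an inner carbon, C8, that bears a methyl group and a chlorine. The alkene `[CH2:2]=[C:8](C)C` has C2 as well, and its C8 bears two methyl groups. Both meet `C[C:3](=[O:7])[O:9][OH:6]`, which carries H6 on O6 at the end of its peroxide chain. O6 is the oxygen that moves: in the product `C[C@:8]1(Cl)[CH2:2][O:6]1` it bridges C2 and C8. H6 goes over to O7, and `CC(=O)O` is left.

I list the changes. C2-O6 forms. C8-O6 forms. H6-O7 forms. O6-H6 breaks. O6-O9 breaks. I fix the one variation: the second group on C8, chloro in one member and methyl in the other. It sits directly on an atom that gains a bond.

The forecaster reasoned that the oxygen would attack the double bond as an electrophile. A methyl group on C8 should feed density into the alkene and ease that attack. A chloro group there should withdraw density, and its lone pair should donate too weakly to make up for that. The forecaster expected the methyl member to have the lower barrier by a clear margin.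

Energies now. Unless something else is named, an energy here is an electronic energy at ωB97M-V/def2-TZVP on geometries from B3LYP-D3(BJ)/def2-SVP in the gas phase, and a barrier is counted from the separated molecules. The blind forecast that the methyl member would have the lower barrier holds: the barrier in electronic energy above the separated molecules at ωB97M-V/def2-TZVP//B3LYP-D3(BJ)/def2-SVP in the gas phase for the methyl member, 21.7 kcal/mol, is lower than that for the chloro member, 26.9 kcal/mol. On the size of the gap, the blind forecast of 4.0 kcal/mol for the gap by which the methyl member would lie below the other, both barriers taken in electronic energy above the separated molecules at ωB97M-V/def2-TZVP//B3LYP-D3(BJ)/def2-SVP in the gas phase, came out 1.2 kcal/mol too small, which counts as a hit. I write the distance between the two barriers down once more: the barrier in electronic energy above the separated molecules at ωB97M-V/def2-TZVP//B3LYP-D3(BJ)/def2-SVP in the gas phase of the chloro member lies 5.2 kcal/mol above that of the methyl member. The level of the geometries has its own pair of barriers, and I note them too. The barrier in electronic energy above the separated molecules at B3LYP-D3(BJ)/def2-SVP in the gas phase for the methyl member, 10.9 kcal/mol, is lower than that for the chloro member, 14.4 kcal/mol.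

I turn to the transition states. The bond orders are of Wiberg's kind, in the IAO basis, at B3LYP-D3(BJ)/def2-SVP. The transition state is early in both members. I ask about the bond at the changed carbon now, C8-O6, and then about the rest. The two members are about the same in the mean share of their change in bond order that the several forming and breaking bonds have made, the share of its change in bond order that C8-O6 has made, the share of its change in bond order that H6-O7 has made, the share of its change in bond order that O6-H6 has made and the share of its change in bond order that O6-O9 has made, all at the transition state. That leaves C2-O6, at the methylene end. The share of its change in bond order that C2-O6 has made at the transition state of the chloro member, 47%, is larger than that at the transition state of the methyl member, 36%.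

I go through the chloro member on its own. At the transition state of the chloro member, C2-O6 is further along than C8-O6, and at the transition state of the chloro member, O6-O9 and C2-O6 are about equally far along. Then H6, the atom in transit. H6-O7 and O6-H6 are about equally far along at the transition state of the chloro member. Turning to the methyl member, at the transition state of the methyl member, C2-O6 is further along than O6-H6. For the peroxide chain of that member, at the transition state of the methyl member, O6-O9 is further along than O6-H6.

How evenly do the bonds change? The synchronicity at the transition state of the chloro member, 0.65, is smaller than that at the transition state of the methyl member, 0.74. Where does the step end? The reaction energy in electronic energy between the separate, relaxed molecules of the two sides at ωB97M-V/def2-TZVP//B3LYP-D3(BJ)/def2-SVP in the gas phase for the methyl member, -51.0 kcal/mol, and that for the chloro member, -50.0 kcal/mol, are about the same.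

Does the share of C2-O6 go along with the barrier here?

In this pair the lower barrier in electronic energy above the separated molecules at ωB97M-V/def2-TZVP//B3LYP-D3(BJ)/def2-SVP in the gas phase goes with the smaller share of its change in bond order that C2-O6 has made at the transition state.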